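Which bonds have to be made and broken, and between which named atoms, in `COC/[CH:3]=[O+:8]/[BH3-:9]>>COC[CH2:3][O:8][BH2:9]`? The step drawn here, read from left to right, is a hydride shift from boron to carbon in the Lewis adduct of a borane and a carbonyl compound. H9-C3 forms and B9-H9 breaks.

What stands on the left? It is one molecule, the adduct of borane with methoxyacetaldehyde. O8 bears a positive formal charge and B9 a negative one. O8 is joined to B9 by a single bond and to C3 by a double bond. B9 carries H9 and two further hydrogens. C3 carries one hydrogen and a methylene group, which leads through an ether oxygen to a methyl group.

What stands on the right? It is again one molecule, a neutral borane with an alkoxy group on boron. O8 and B9 bear no formal charge. C3-O8 drops to a single bond. C3 is now a methylene carbon, with the former H9 and one further hydrogen. B9 carries two hydrogens and O8.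

All energies are electronic energies in the gas phase; by reaction energy is meant the difference between the reactant and the product, each at its lowest located minimum; one set of geometries, optimised at B3LYP-D3(BJ)/def2-SVP, serves both levels.

From M06-2X/def2-TZVP to ωB97M-V/def2-TZVP this step's reaction energy goes from -43.9 kcal/mol to -41.5 kcal/mol: the reaction energy shifts by +2.4 kcal/mol.

Over 253 counted steps of this class, the median shift is +2.2 kcal/mol, with eight of ten between +1.8 kcal/mol and +2.6 kcal/mol; this step, one of those counted, lies inside that span.

With a further step of this class in hand, the estimate of the reaction energy at ωB97M-V/def2-TZVP is the value at M06-2X/def2-TZVP plus 2.2 kcal/mol, usually to within 0.4 kcal/mol, that span's farthest reach from its median; the margin tells how well the one level can stand in for the other in this class, not how accurate either is.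

For this step the rule yields -43.9 kcal/mol plus 2.2 kcal/mol, that is -41.7 kcal/mol; the calculation at ωB97M-V/def2-TZVP has -41.5 kcal/mol; 0.2 kcal/mol apart, inside the margin.

How often such an estimate holds was counted on some computed cases of the class; for further cases it may hold less often.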